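Notes on this fork, structures first. The diene `O=C[C:1]([CH:3]=[CH2:5])=[CH2:8]` has an aldehyde group on its internal carbon C1. C3 is the other internal carbon, and C5 and C8 are the two methylene ends, with C8 bonded straight to C1 and C5 bonded to C3. The imine `C/[N:7]=[CH:4]/C1OCCO1` has a methyl group on N7 and a dioxolane ring on C4.

Both ends of the diene have to find a partner, and there are two ways to pair them. In the meta pairing, `O=C[C:1]([CH:3]=[CH2:5])=[CH2:8].C/[N:7]=[CH:4]/C1OCCO1>>C[N:7]1[CH2:5][CH:3]=[C:1](C=O)[CH2:8][C@H:4]1C1OCCO1`, C8-C4 forms and C5-N7 forms. In the para pairing, `O=C[C:1]([CH:3]=[CH2:5])=[CH2:8].C/[N:7]=[CH:4]/C1OCCO1>>C[N:7]1[CH2:8][C:1](C=O)=[CH:3][CH2:5][C@H:4]1C1OCCO1`, C5-C4 forms and C8-N7 forms. Either way a six-membered ring closes, C1-C3 rises to a double bond, and C8-C1, C3-C5 and C4-N7 each drop to a single bond. Each pairing comes in an exo and an endo form with the same bonds, which gives four paths. The exo meta path ends in `CN1CC=C(C=O)C[C@H]1C1OCCO1`, the exo para path in `CN1CC(C=O)=CC[C@H]1C1OCCO1`, the endo meta path in `CN1CC=C(C=O)C[C@@H]1C1OCCO1` and the endo para path in `CN1CC(C=O)=CC[C@@H]1C1OCCO1`. Within each pairing the exo and endo products are drawn as mirror images, but the hand drawn is arbitrary, since each path gives both enantiomers.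

The forecaster reasoned that the aldehyde on C1 would leave C8 as the electron-poor end of the diene and C5 as the comparatively electron-rich end. The forecaster thought that C4 would be the electrophilic centre of the imine and that N7 would bring the lone pair. The para pairing should match those polarities, with N7 on C8 and C4 on C5. The forecaster argued that C4 with its dioxolane ring would also do better on C5, away from the aldehyde. The forecaster reasoned that the para product would have its double bond conjugated with the aldehyde and that this should be felt at the transition state already. The forecaster expected that both meta paths would lie above both para paths. The forecaster reasoned that the dioxolane ring would offer no extended pi system, only oxygen lone pairs that repel the diene. The forecaster expected that exo would lie below endo in each pairing. The expected sequence would run from exo para through endo para and exo meta to endo meta.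

The level is ωB97M-V/def2-TZVP//B3LYP-D3(BJ)/def2-SVP in the gas phase, the energies are given in electronic energy and a barrier is counted from the separated molecules, unless something else is named. On the four paths, the blind forecast that the barriers would rise in the order the exo para path, the endo para path, the exo meta path and the endo meta path holds as far as the calculation tells them apart: in rising order of the barrier in electronic energy above the separated molecules at ωB97M-V/def2-TZVP//B3LYP-D3(BJ)/def2-SVP in the gas phase: the exo para path, 13.4 kcal/mol; the endo para path, 18.5 kcal/mol, and the exo meta path, 18.9 kcal/mol, about the same; the endo meta path, 21.9 kcal/mol.

Now the saddle points. In all four paths the reacting atoms form a ring of six atoms at the transition state. By bond order is meant the Wiberg bond order in the IAO basis, at B3LYP-D3(BJ)/def2-SVP. The transition state is early in all four paths. Each path has two forming bonds to follow.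

Exo meta comes up first. C8-C4 has made 34% of its change in bond order at the transition state of the exo meta path, and C5-N7 has made 37% of its change in bond order. C5-N7 and C8-C4 are about equally far along at the transition state of the exo meta path. Alongside stands a synchronicity of 0.95 at the transition state of the exo meta path.

Next, exo para. C5-C4 has made 14% of its change in bond order at the transition state of the exo para path, and C8-N7 has made 48% of its change in bond order. At the transition state of the exo para path, C5-C4 is less advanced than C8-N7. Alongside stands a synchronicity of 0.45 at the transition state of the exo para path.

Then endo meta. C8-C4 has made 41% of its change in bond order at the transition state of the endo meta path, and C5-N7 has made 34% of its change in bond order. This saddle point comes with a synchronicity of 0.90 at the transition state of the endo meta path.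

Then endo para. C5-C4 has made 27% of its change in bond order at the transition state of the endo para path, and C8-N7 has made 46% of its change in bond order. At the transition state of the endo para path, C8-N7 is further along than C5-C4. Here the calculation has a synchronicity of 0.75 at the transition state of the endo para path.

What separates the two para paths? The exo para path is favoured over the endo para path, of the paths computed, and the barrier in electronic energy above the separated molecules at ωB97M-V/def2-TZVP//B3LYP-D3(BJ)/def2-SVP in the gas phase of the exo para path lies 5.1 kcal/mol below that of the endo para path. Now the two exo paths, one from each pairing: the barrier in electronic energy above the separated molecules at ωB97M-V/def2-TZVP//B3LYP-D3(BJ)/def2-SVP in the gas phase of the exo meta path lies 5.5 kcal/mol above that of the exo para path. Over all four paths the calculation has a range of 8.5 kcal/mol between the lowest and the highest value of the barrier in electronic energy above the separated molecules at ωB97M-V/def2-TZVP//B3LYP-D3(BJ)/def2-SVP in the gas phase in the series.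

And the products? In rising order of the reaction energy in electronic energy between the separate, relaxed molecules of the two sides at ωB97M-V/def2-TZVP//B3LYP-D3(BJ)/def2-SVP in the gas phase: the endo para path, -40.4 kcal/mol, and the exo para path, -40.4 kcal/mol, and the endo meta path, -39.9 kcal/mol, and the exo meta path, -39.9 kcal/mol, about the same.

Last, the barriers at the level of the geometries themselves. The calculation has a barrier on the exo meta path of 10.8 kcal/mol in electronic energy above the separated molecules at B3LYP-D3(BJ)/def2-SVP in the gas phase. Next comes a barrier on the exo para path of 5.3 kcal/mol in electronic energy above the separated molecules at B3LYP-D3(BJ)/def2-SVP in the gas phase. Then comes a barrier on the endo meta path of 14.0 kcal/mol in electronic energy above the separated molecules at B3LYP-D3(BJ)/def2-SVP in the gas phase. Beside these stands a barrier on the endo para path of 10.5 kcal/mol in electronic energy above the separated molecules at B3LYP-D3(BJ)/def2-SVP in the gas phase.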